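A: In `c1ccc(C[C@H]2C[C@H:3]3[N:5]=[N:6][C@@H:8]2[CH:1]=[N:9]3)cc1>>c1ccc(C[C@H]2C[CH:3]=[N:9][CH:1]=[CH:8]2)cc1.[N:6]#[N:5]` the bonds to name are C8-N6 and N5-C3: both break, and no bond forms.

B: Where do those two bonds sit in the reactant?

A: C3 and C8 are the bridgeheads of `[CH:1]1=[N:9][C@H:3]2C[C@H](Cc3ccccc3)[C@@H:8]1[N:6]=[N:5]2`. Three two-atom bridges join them: the pair N5 and N6, the pair C1 and N9, and a methylene bonded to C3 with a neighbouring carbon that bears the benzyl group and is bonded to C8.

B: And what remains of the cage once the nitrogen pair has gone?

A: Atoms N5 and N6 leave as `N#N`. The remainder is the six-membered ring `[CH:1]1=[CH:8][C@@H](Cc2ccccc2)C[CH:3]=[N:9]1`. C8-C1 rises to a double bond, C3-N9 rises to a double bond, N9-C1 drops to a single bond, and N5-N6 rises to a triple bond.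

B: Give the step its class.

A: The step drawn here, read from left to right, is a retro-Diels-Alder loss of dinitrogen from the bridged adduct of an azine and an alkene or allene.

B: How high is the saddle point for that loss, and how far does the number differ from level to level?

A: The saddle point and the minima on both sides were optimised at B3LYP-D3(BJ)/def2-SVP, and each other level is a single point on those geometries. For the energies, the level is B3LYP-D3(BJ)/def2-SVP in the gas phase, the energies are given in electronic energy and a barrier is counted from the reactant at its lowest located minimum, unless something else is named. At the geometry's own level, the calculation gives an 8.5 kcal/mol barrier in electronic energy above the reactant at its lowest located minimum at B3LYP-D3(BJ)/def2-SVP in the gas phase.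

B: And the other levels, taken one at a time?

A: For the loss of the nitrogen pair from `C1=N[C@H]2C[C@H](Cc3ccccc3)[C@@H]1N=N2`, the first single point gives an 8.1 kcal/mol barrier in electronic energy above the reactant at its lowest located minimum at B3LYP/6-31G(d)//B3LYP-D3(BJ)/def2-SVP in the gas phase. The second assigns this saddle point a 10.6 kcal/mol barrier in electronic energy above the reactant at its lowest located minimum at M06-2X/def2-TZVP//B3LYP-D3(BJ)/def2-SVP in the gas phase. The third shows a 12.2 kcal/mol barrier in electronic energy above the reactant at its lowest located minimum at ωB97X-D/def2-TZVP//B3LYP-D3(BJ)/def2-SVP in the gas phase.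

B: What about the two ends of the path, with the ring and the dinitrogen apart from each other?

A: Going from `C1=N[C@H]2C[C@H](Cc3ccccc3)[C@@H]1N=N2` to the two products, the geometry's own level has a reaction energy of -29.8 kcal/mol in electronic energy between the separate, relaxed molecules of the two sides at B3LYP-D3(BJ)/def2-SVP in the gas phase. The first single point yields a reaction energy of -30.2 kcal/mol in electronic energy between the separate, relaxed molecules of the two sides at B3LYP/6-31G(d)//B3LYP-D3(BJ)/def2-SVP in the gas phase. The second yields a reaction energy of -34.4 kcal/mol in electronic energy between the separate, relaxed molecules of the two sides at M06-2X/def2-TZVP//B3LYP-D3(BJ)/def2-SVP in the gas phase. The third yields a reaction energy of -32.9 kcal/mol in electronic energy between the separate, relaxed molecules of the two sides at ωB97X-D/def2-TZVP//B3LYP-D3(BJ)/def2-SVP in the gas phase.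

B: Back to the saddle point. How far does each single point stand from the geometry's own level, in that same order?

A: Set against B3LYP-D3(BJ)/def2-SVP, B3LYP/6-31G(d)//B3LYP-D3(BJ)/def2-SVP moves the barrier, counted from the reactant at its lowest located minimum, by 0.4 kcal/mol: the two values count as about the same; both barriers are in electronic energy in the gas phase.

B: And the second?

A: Set against B3LYP-D3(BJ)/def2-SVP, M06-2X/def2-TZVP//B3LYP-D3(BJ)/def2-SVP raises the barrier, counted from the reactant at its lowest located minimum, by 2.1 kcal/mol; both barriers are in electronic energy in the gas phase.

B: And the third?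

A: Set against B3LYP-D3(BJ)/def2-SVP, ωB97X-D/def2-TZVP//B3LYP-D3(BJ)/def2-SVP raises the barrier, counted from the reactant at its lowest located minimum, by 3.7 kcal/mol; both barriers are in electronic energy in the gas phase.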